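A: In `N#CC[C:5](=[CH2:3])[CH2:6][CH2:2][C:7](CC#N)=[CH2:1]>>N#CC[C:5]([CH2:3][CH2:1][C:7](CC#N)=[CH2:2])=[CH2:6]` the bond to make is C3-C1 and the bond to break is C6-C2.

B: What links those two bonds?

A: Walk along the chain as drawn: C3 is double-bonded to C5, C5 is bonded to C6, C6 to C2, C2 to C7, and C7 is double-bonded to C1. So six carbons stand in a row, with a double bond at each end and C6-C2 in the middle.

B: And the two ends of that row, C3 and C1?

A: Each is a methylene end, and the new bond joins them. C5 and C7 are the inner alkene carbons, and each carries a cyanomethyl group and no hydrogen.

B: Does any bond in those cyanomethyl groups change?

A: None does: each group stays on its carbon, on both sides of the arrow.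

B: Where do the double bonds go?

A: C5 keeps a double bond, now to C6, and C7 keeps one, now to C2. In the product C6 and C2 are the methylene ends, and C3 and C1 stand in the chain between C5 and C7.

B: So is the product a new compound?

A: Take off the labels and reactant and product are both `C=C(CC#N)CCC(=C)CC#N`. The labels alone tell the two sides apart.

B: What shape do the reacting atoms take on the way across?

A: At the saddle point the calculation finds them in a ring of six atoms, C1, C3, C5, C6, C2 and C7, in a chair.

B: How high does that chair stand above the reactant end of the path?

A: No structure was relaxed in a solvent: each number there rests on single points at the gas-phase geometries and is set against the gas phase; energies are electronic, at B3LYP-D3(BJ)/def2-SVP, the barrier counted from the minimum at the reactant end of the path; 0.5 kcal/mol or less counts as about the same. The calculation gives the step a barrier of 30.6 kcal/mol in the gas phase.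

B: With the conductor-like model, acetonitrile lowers the barrier by 0.2 kcal/mol; toluene lowers it by 0.1 kcal/mol: both count as about the same as in the gas phase.

A: With SMD, acetonitrile lowers the barrier by 0.5 kcal/mol; toluene lowers it by 0.4 kcal/mol: both count as about the same as in the gas phase.

B: For each solvent the two continuum models, the conductor-like one and SMD, give barriers within 0.5 kcal/mol of each other.

A: The charges are IAO charges. The labelled atoms are the six carbons of the chain as drawn, C1, C2, C3, C5, C6 and C7: C3-C1 forms, C6-C2 breaks, C5-C6 rises to a double bond, C2-C7 rises to a double bond, C3-C5 drops to a single bond and C7-C1 drops to a single bond. The labelled atoms bear about as much charge, whatever its sign, at the transition state as at the reactant end of the path.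

B: Take 100 steps computed alike whose labelled atoms bear about as much charge, signs aside, at the transition state: acetonitrile in the conductor-like model lowers the barrier in 51 of them, leaves it about the same in 33 and raises it in 16; this step is among the 33 with about the same barrier; in SMD acetonitrile leaves this step's barrier about the same.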